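In `C[C@:6]1(c2cccnc2)[CH:5]=[CH:8][C:3]1=O>>C/[C:6](c1cccnc1)=[CH:5]\[CH:8]=[C:3]=O`, C6 carries a methyl group and a pyridine ring, joined through a ring carbon that stands one carbon away from the ring nitrogen. Its neighbour C3 carries the carbonyl oxygen, and C5 and C8 each carry one hydrogen.

The step drawn here, read from left to right, is an electrocyclic ring opening of a cyclobutenone to a vinylketene.

What is the molecule on the left? It is a cyclobutenone with a four-membered carbon ring. C3 is bonded to C6, C6 to C5, C5 to C8 and C8 back to C3, and the C8-C5 bond is drawn double. C6 is a stereocentre, drawn with one configuration.

What is the molecule on the right? It is an open-chain vinylketene, in which C3 is bonded to the oxygen and to C8 alone.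

Which bonds differ between the two sides? The C3-C6 bond breaks, and no new bond joins atoms that were apart. C5-C6 rises to a double bond, C3-C8 rises to a double bond, and C8-C5 drops to a single bond.

What does the product show at its new double bond? As drawn, the methyl group and C8 stand on the same side of C5-C6, and the stereocentre at C6 is gone.

Both levels are run on one set of geometries, from B3LYP-D3(BJ)/def2-SVP; the energies are electronic, in the gas phase; a reaction energy is the difference between the minima at the two ends of the path.

The reaction energy of this step is -7.8 kcal/mol at B3LYP-D3(BJ)/def2-SVP, -3.6 kcal/mol at ωB97M-V/def2-TZVP; that is a shift of +4.2 kcal/mol.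

For this class (127 counted steps), the median shift is +3.3 kcal/mol, with eight of ten between +1.9 kcal/mol and +5.0 kcal/mol; this step is among those counted and lies inside that span.

For a further step of this class, add 3.3 kcal/mol to the value at B3LYP-D3(BJ)/def2-SVP, and the result estimates its reaction energy at ωB97M-V/def2-TZVP, give or take 1.7 kcal/mol, as far as that span reaches from the median; it is the shift's spread that the margin measures: how near either level comes to the true value is another matter.

Worked on this step, -7.8 kcal/mol plus 3.3 kcal/mol makes -4.5 kcal/mol; the calculation at ωB97M-V/def2-TZVP has -3.6 kcal/mol; the difference, 0.9 kcal/mol, is inside the margin.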